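Read off `c1ccc(-c2cc[n:4][c:1]([N:6]=[N+:5]=[N-:2])c2)nc1>>c1ccc(-c2cc[n:4]3[n:2][n:5][n:6][c:1]3c2)nc1`: on the left, the azide group sits on C1 through N6, and the ring nitrogen N4 is bonded directly to C1. The step drawn here, read from left to right, is an azide-tetrazole ring closure.

Notes on the reactant: it's a pyridine with two substituents. C1 is one of the two ring carbons flanking N4. It bears no hydrogen, just the azide, which is the chain N6, N5, N2, drawn with a positive charge on the middle atom N5 and a negative charge on the terminal atom N2. N2 has N5 as its sole neighbour. N4 has two neighbours, both ring carbons, and bears no hydrogen. The other substituent is a second pyridine ring, joined through the carbon next to its own nitrogen. It stands on the ring carbon opposite N4, and a single ring carbon with its hydrogen lies between that position and C1.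

Now the change. The bond that forms is N4-N2, from the ring nitrogen to the terminal azide nitrogen. C1-N6, drawn single on the left, gains double-bond character. The product has a new five-membered ring, fused to the pyridine ring that carried the azide. Its members are N4, N2, N5, N6 and C1, with N4 and C1 as the shared atoms. N4 now bears three ring bonds, N2 sits between N4 and N5, and the drawing of the product carries no formal charges.

Counted from the reactant at its lowest located minimum: electronic energies, gas phase, geometries from B3LYP-D3(BJ)/def2-SVP throughout. This step's barrier reads 23.4 kcal/mol at M06-2X/def2-TZVP and 19.9 kcal/mol at ωB97M-V/def2-TZVP, a move by -3.5 kcal/mol. In its class, 430 steps computed alike, the same change comes to -3.4 kcal/mol in the median and to between -3.6 kcal/mol and -2.9 kcal/mol in eight of ten: this step lies inside that span. Take the barrier at M06-2X/def2-TZVP of a next step computed alike and add the median of its class; the barrier at ωB97M-V/def2-TZVP should lie within 0.5 kcal/mol of that: among the steps counted the allowance covered eight of ten or more. This step's own barriers, 23.4 kcal/mol at M06-2X/def2-TZVP and 19.9 kcal/mol at ωB97M-V/def2-TZVP, differ by 3.5 kcal/mol; the median puts the sum at 20.0 kcal/mol, a distance of 0.1 kcal/mol: within the allowance. The 430 steps counted include this step.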